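`COC(=O)[C:1]#[C:4][CH2:9][O:2][CH:7]=[CH2:3]`

C3-C1 has to form and O2-C9 has to break in this reaction as drawn: `COC(=O)[C:1]#[C:4][CH2:9][O:2][CH:7]=[CH2:3]>>COC(=O)[C:1]([CH2:3][CH:7]=[O:2])=[C:4]=[CH2:9]`. As drawn, from left to right, this step is a propargyl Claisen-type [3,3]-sigmatropic rearrangement to an allene.

The reactant is a methyl ester of an alkyne: C1 carries the ester group and is triple-bonded to C4. C4 is joined to the methylene carbon C9, and C9 carries O2, the oxygen of a vinyl ether. O2 also carries the vinyl group, in which C7, with one hydrogen, is double-bonded to the methylene end C3. The six atoms C3, C7, O2, C9, C4 and C1 make one open chain. The product is an allene that also holds an aldehyde group. On the product side C3-C1 is the new bond, joining the methylene carbon C3 to C1. O2-C9 is gone, and O2 now belongs to the aldehyde group at C7. C7-O2 rises to a double bond, and C3-C7 drops to a single bond. C9-C4 rises to a double bond, and C4-C1, a triple bond in the reactant, is a double bond in the product. C4 is the centre of the allene, C9 its methylene end, and C1 its other end, which bears the ester group beside the new arm of C3 and C7.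

A reaction energy is the difference between the reactant and the product, each at its lowest located minimum; both levels are run on one set of geometries, from B3LYP-D3(BJ)/def2-SVP; the energies are electronic, in the gas phase. The reaction energy of this step is -26.2 kcal/mol at B3LYP/def2-SVP, -27.7 kcal/mol at B3LYP-D3(BJ)/def2-SVP: a shift of -1.5 kcal/mol. In this class, with 197 steps counted, the shift has a median of -1.7 kcal/mol, eight of ten from -3.2 kcal/mol to -0.1 kcal/mol; this step is among those counted and lies inside that span. For a further step of this class, take 1.7 kcal/mol off the value at B3LYP/def2-SVP, and the result estimates its reaction energy at B3LYP-D3(BJ)/def2-SVP, allowing 1.6 kcal/mol, that span's farthest reach from its median; that margin is on the change of level alone. This step by the rule: -26.2 kcal/mol less 1.7 kcal/mol comes to -27.9 kcal/mol, where B3LYP-D3(BJ)/def2-SVP gives -27.7 kcal/mol, a gap of 0.2 kcal/mol, inside the margin.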